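`[H]/[N:8]=[N:3]/[CH:9]1[CH2:2][CH2:6]1`

A three-membered carbon ring carries a nitrogen chain on C9. N3 is bonded to C9 and double-bonded to N8, and N8 bears one hydrogen. The other two ring carbons are C2, which carries H2, and C6. The step as drawn is `[H]/[N:8]=[N:3]/[CH:9]1[CH2:2][CH2:6]1>>[NH2:8]/[N:3]=[CH:9]\[CH:2]=[CH2:6]`.

N8-H2 forms, while C2-H2 and C9-C6 break. C2-C6 rises to a double bond, C9-N3 rises to a double bond, and N8-N3 drops to a single bond. The reacting atoms H2, N8, N3, C9, C6 and C2 form a ring of six atoms at the transition state.

What should such a step cost? The forecaster reasoned that N8 would be a ready acceptor of hydrogen, given its lone pair and the weak nitrogen-nitrogen pi bond. It also reasoned that the ring bond C9-C6 would be weak and well aligned for cleavage. From both features one would expect a barrier much lower than for the same kind of cleavage in a plain hydrocarbon. Since the step should be strongly exothermic, the transition state should sit early. The forecaster pictured the nitrogen pulling on the hydrogen, so that C2-H2 would change before N8-H2. It expected C9-C6 to break in a distinct later phase, and that would give a path in two stages.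

Now the path itself. In what comes next, energies are given in electronic energy at B3LYP-D3(BJ)/def2-SVP in the gas phase, unless something else is named, and a barrier is counted from the minimum at the reactant end of the path. Throughout, bond orders are Wiberg bond orders in the IAO basis.

Look at N8-H2, C2-H2 and the ring bond C9-C6: at 25% of the stretch of the path in which the bonds change the electronic energy at B3LYP-D3(BJ)/def2-SVP in the gas phase is 44.3 kcal/mol above the minimum at the reactant end of the path, with N8-H2 at 1.29 Å (bond order 0.45), C2-H2 at 1.49 Å (0.47), C9-C6 at 1.61 Å (0.79).

In what order do the bonds to H2 and the ring bond change? Along the path N8-H2 changes before C9-C6, and along the path C2-H2 changes before C9-C6. The blind forecast that C2-H2 would change before N8-H2 along the path does not hold: along the path C2-H2 and N8-H2 change together.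

Where does the transition state lie? The transition state lies at 44% of the stretch of the path in which the bonds change.

How high is it? The calculation finds a barrier of 49.0 kcal/mol in electronic energy above the minimum at the reactant end of the path at B3LYP-D3(BJ)/def2-SVP in the gas phase. Beside it stands a barrier of 54.2 kcal/mol in electronic energy above the minimum at the reactant end of the path at ωB97M-V/def2-TZVP//B3LYP-D3(BJ)/def2-SVP in the gas phase. The blind forecast of 30.0 kcal/mol for the barrier in electronic energy above the minimum at the reactant end of the path at B3LYP-D3(BJ)/def2-SVP in the gas phase lies 19.0 kcal/mol under the calculated value.

How does the ring bond stand against the bonds to H2 at that point? At the transition state, C9-C6 is less advanced than N8-H2, and at the transition state, C2-H2 is further along than C9-C6. As for the place of the saddle point on the path, the blind forecast that the transition state would be early does not hold: judged by how far the bond changes have come, the transition state is late.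

How many stages does the path have? The forecast that the path would run in two stages does not hold: the path has a single stage.

Back to C9-C6 and the two bonds to H2, now at the far side of the saddle point: at 99% of the stretch of the path in which the bonds change the electronic energy at B3LYP-D3(BJ)/def2-SVP in the gas phase is 25.1 kcal/mol above the minimum at the reactant end of the path, with N8-H2 at 1.04 Å (bond order 0.88), C2-H2 at 2.21 Å (0.03), C9-C6 at 2.09 Å (0.11).

The point at 99% of that stretch is not the path's end: its energy stands 39.0 kcal/mol above the minimum at the product end of the path. The calculation gives a reaction energy in electronic energy between the minima at the two ends of the path at B3LYP-D3(BJ)/def2-SVP in the gas phase that comes to -13.9 kcal/mol.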